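In `[CH:4]#[N+:3][O-:9].C[C:6](C)=[CH:7]c1ccccc1>>C[C:6]1(C)[O:9][N:3]=[CH:4][C@@H:7]1c1ccccc1`, two methyl groups sit on C6, and a phenyl group and a hydrogen sit on C7, the two carbons of the alkene `CC(C)=Cc1ccccc1`. In its partner `[CH:4]#[N+:3][O-:9]`, C4 carries one hydrogen and N3 links it to O9, with a formal positive charge on N3 and a formal negative charge on O9.

As drawn, from left to right, this step is a 1,3-dipolar cycloaddition of a nitrile oxide to an alkene.

Which atoms become bonded? The new bond C4-C7 joins the hydrogen-bearing carbon of the nitrile oxide to the alkene carbon with the phenyl group. The new bond O9-C6 joins the oxygen to the alkene carbon with the two methyl groups.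

What becomes of the multiple bonds? C7-C6, double in the alkene, drops to a single bond. C4-N3, triple on the left, stands as a double bond on the right, and the formal charges on N3 and O9 are gone.

What stands on the product side? The product `C[C:6]1(C)[O:9][N:3]=[CH:4][C@@H:7]1c1ccccc1` is one neutral molecule with a five-membered ring of C6, O9, N3, C4 and C7. The drawing gives C7 a defined configuration.

Reaction energies are differences between the separate, relaxed molecules of the two sides; electronic energies in the gas phase are used throughout; one set of geometries, optimised at B3LYP-D3(BJ)/def2-SVP, serves both levels.

This step's reaction energy reads -47.0 kcal/mol at M06-2X/def2-TZVP and -51.0 kcal/mol at ωB97M-V/def2-TZVP: a shift of -4.0 kcal/mol.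

Within the class, over 1,539 counted steps, shifts run from -5.1 kcal/mol to -3.3 kcal/mol in eight cases of ten, with a median of -4.3 kcal/mol; this step, one of those counted, lies inside that span.

Given a further step of the class, take 4.3 kcal/mol off the value at M06-2X/def2-TZVP, and the result estimates that step's reaction energy at ωB97M-V/def2-TZVP, usually to within 1.0 kcal/mol, that span's farthest reach from its median; what the margin covers is the shift's spread among the counted steps, not the error of either level.

Worked on this step, -47.0 kcal/mol less 4.3 kcal/mol makes -51.3 kcal/mol; at ωB97M-V/def2-TZVP the calculation gives -51.0 kcal/mol, a gap of 0.3 kcal/mol, inside the margin.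

How often such an estimate holds was counted on some computed cases of the class; for further cases it may hold less often.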